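`c1n[cH:4][n:1][n:5][cH:3]1.c1cncc(C[C:6]#[CH:8])c1`

The bonds to be made are C3-C6 and C4-C8, and the bonds to be broken are C3-N5 and N1-C4, in the reaction `c1n[cH:4][n:1][n:5][cH:3]1.c1cncc(C[C:6]#[CH:8])c1>>c1cncc(C[c:6]2[cH:3]cn[cH:4][cH:8]2)c1.[N:5]#[N:1]`. The step drawn here, read from left to right, is a Diels-Alder reaction of a triazine or pyridazine with an alkyne in which dinitrogen leaves in the same kinetic step. From the saddle point the path followed at this level leads down to the aromatic ring and dinitrogen; at the bicyclic adduct's geometry, far below the saddle point, it crosses a nearly flat shelf, falling only a little, without stopping at a minimum: on this path cycloaddition and loss of dinitrogen are one step. The triazine `c1[cH:3][n:5][n:1][cH:4]n1` is a six-membered ring of three carbon and three nitrogen atoms. N1 and N5 are bonded to each other, C4 lies between N1 and the unlabelled ring nitrogen, and C3 lies between N5 and the unlabelled ring carbon, which closes the ring by its bond to that nitrogen. Two ring atoms separate C3 from C4 along either way round the ring, and each of these two carbons bears one hydrogen. The alkyne `[CH:8]#[C:6]Cc1cccnc1` is a terminal one: C8 bears a hydrogen and is triple-bonded to C6, and C6 bears a methylene group. That methylene group links the alkyne to a pyridine ring, at a ring carbon separated from the pyridine nitrogen by one further ring carbon. N1 and N5 leave the triazine ring as the two atoms of dinitrogen, `N#N`. What is new in `c1cncc(C[c:6]2[cH:3]cn[cH:4][cH:8]2)c1` is a second pyridine ring, made up of C3, C4, C6, C8, the unlabelled ring carbon and the unlabelled ring nitrogen; C3, C4 and C8 each bear a hydrogen there, and C6 bears the methylene group that bridges the two pyridine rings. Barriers from the separated molecules, in electronic energy, in the gas phase, on geometries optimised at B3LYP-D3(BJ)/def2-SVP. 22.6 kcal/mol at M06-2X/def2-TZVP, 22.2 kcal/mol at ωB97M-V/def2-TZVP: this step's barrier moves by -0.4 kcal/mol between the two. In its class the 296 steps computed alike have a median move of -0.5 kcal/mol; eight of ten moves range from -1.0 kcal/mol to -0.1 kcal/mol: this step lies inside that span. The class's median move, -0.5 kcal/mol, is slight, and the allowance is what counts; take the barrier at M06-2X/def2-TZVP of a next step computed alike and add the median of its class; the barrier at ωB97M-V/def2-TZVP should lie within 0.5 kcal/mol of that: among the steps counted the allowance covered eight of ten or more. This step's own barriers, 22.6 kcal/mol at M06-2X/def2-TZVP and 22.2 kcal/mol at ωB97M-V/def2-TZVP, differ by 0.4 kcal/mol; the sum with the median, 22.1 kcal/mol, is 0.1 kcal/mol off, within the allowance. This step is itself among the 296 steps counted.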